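Start with what sits on the reacting atoms. The first partner, `C/[N+:9]([O-:6])=[CH:8]/c1ccc(Cl)cc1`, is a nitrone. Its carbon C8 carries one hydrogen and the para-chlorophenyl ring. Its nitrogen N9 carries a methyl group and a formal positive charge. Its oxygen O6 carries the formal negative charge and has N9 as its only neighbour. The second partner, `[CH2:5]=[CH2:3]`, is plain ethylene, with nothing but hydrogen on C5 and C3, so its two ends are alike as drawn.

The product is `C[N:9]1[O:6][CH2:3][CH2:5][C@@H:8]1c1ccc(Cl)cc1`, a saturated ring of five atoms that runs N9, O6, C3, C5, C8 and back to N9. Reading one drawing against the other gives the list of changes. C8-C5 forms as a new carbon-carbon bond. O6-C3 forms as a new carbon-oxygen bond. C8-N9 drops to a single bond, and C5-C3 drops to a single bond too. The formal charges on N9 and O6 are gone in the product, and C8 has become a stereocentre that still holds the aryl ring. The five reacting atoms close up as a ring at the transition state as well.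

That leaves a few things the drawings cannot tell. How high is the barrier? Where along the path does the transition state lie? How far has each of the two new bonds come when the top is reached? Does everything happen in a single sweep, or is there a pause on the way?

Two conventions are needed to follow the path. For the energies, barriers are counted from the complex of the two partners; unless something else is named they are given in electronic energy, in the gas phase, at B3LYP-D3(BJ)/def2-SVP. For the bonding, the charges are IAO charges and the bond orders are of Wiberg's kind, in the IAO basis.

Now walk from the reactant end, keeping an eye on the two gaps between the partners, from C8 to C5 and from O6 to C3. At this level, 24% into the stretch of the path in which the bonds change, the energy at B3LYP-D3(BJ)/def2-SVP stands at 10.5 kcal/mol; C8-C5 is 2.51 Å long (bond order 0.12), O6-C3 is 2.35 Å long (0.13).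

The next thing to look for is the top of the hill and its place on the path. The calculation finds that the transition state lies at 52% of the stretch of the path in which the bonds change, and the transition state is central. The height of the climb comes out as a 17.1 kcal/mol barrier in electronic energy above the complex of the two partners at B3LYP-D3(BJ)/def2-SVP in the gas phase, and a single-point energy on the same geometry gives a 20.0 kcal/mol barrier in electronic energy above the complex of the two partners at M06-2X/def2-TZVP//B3LYP-D3(BJ)/def2-SVP in the gas phase.

What of the two new bonds at that summit? By the computed bond orders, at the transition state, C8-C5 and O6-C3 are about equally far along. As for the course of the whole event, along the path the bonds change in one stage.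

What remains is the product end, where the ring of five atoms is there to be inspected once more through the same two contacts. At this level, 98% into the stretch of the path in which the bonds change, the energy at B3LYP-D3(BJ)/def2-SVP stands at -11.9 kcal/mol; C8-C5 is 1.63 Å long (bond order 0.92), O6-C3 is 1.57 Å long (0.88).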